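`O=[C:9]=[C:6](F)F.CO[C:7]#[CH:8]>>CO[C:7]1=[CH:8][C:9](=O)[C:6]1(F)F`

`O=[C:9]=[C:6](F)F.C[Si](C)(C)[C:7]#[CH:8]>>C[Si](C)(C)[C:7]1=[CH:8][C:9](=O)[C:6]1(F)F`

The pair shown is made of two reactions of a single class: from left to right as drawn, a [2+2] cycloaddition of a ketene with an alkyne to a cyclobutenone each time.

The methoxy member and the trimethylsilyl member share one molecule on the left-hand side, a ketene in which C6 bears two fluorine atoms and is joined by a double bond to C9, the carbon that carries the oxygen. Its partner on the left-hand side is in each case a terminal alkyne, with C7 and C8 joined by a triple bond and a hydrogen on C8. The right-hand side of each reaction is a single molecule, a cyclobutenone with a four-membered ring. The atoms of that ring are C6, C7, C8 and C9. The right-hand side has two bonds that the left-hand side lacks: C6-C7 forms, and C9-C8 forms. C6-C9 drops to a single bond, and the triple bond C8-C7 stands as a double bond in the ring. None of the links between these four atoms is gone altogether. The changed group stands on C7: a methoxy group, attached through its oxygen, in the methoxy member, and a trimethylsilyl group, attached through silicon, in the trimethylsilyl member. On both sides of each reaction the group sits directly on C7, an atom whose bonds change, as an alkyne carbon on the left-hand side and a ring carbon on the right-hand side.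

Structures are not part of the comparison: reactants and products are the gas-phase ones in both media; a reaction energy is, for both members, the difference between the separate, relaxed molecules of the two sides, left-hand side subtracted from right-hand side; lower means further towards the negative; at 1.0 kcal/mol or less apart, two reaction energies are too close to call; only the medium changes; the reaction energies stay electronic and at B3LYP-D3(BJ)/def2-SVP.

The methoxy member's reaction energy in the gas phase amounts to -86.3 kcal/mol, the trimethylsilyl member's to -68.7 kcal/mol; the two differ by 17.6 kcal/mol, with the methoxy member the lower.

In a conductor-like polarizable continuum model of toluene, -86.9 kcal/mol is computed as the reaction energy of the methoxy member, -69.2 kcal/mol as that of the trimethylsilyl member; the difference comes to 17.7 kcal/mol, and the lower value belongs to the methoxy member.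

The difference, the trimethylsilyl member's reaction energy less the methoxy member's, is itself a reaction energy: that of a formal exchange, the trimethylsilyl member's reaction run forwards and the methoxy member's run backwards.

Putting the conductor-like model of toluene in place of the gas phase shifts the methoxy member's reaction energy by -0.6 kcal/mol and the trimethylsilyl member's by -0.5 kcal/mol; the difference between the two changes by 0.1 kcal/mol, from +17.6 kcal/mol to +17.7 kcal/mol.

Within the class (63 counted pairs from 55 reactions), this change of medium shifts a reaction energy by 0.5 kcal/mol and the difference within a pair by 0.3 kcal/mol, median sizes; in eight pairs out of ten the difference changes by at most 0.9 kcal/mol; of 57 pairs with a lower member in the gas phase, that member is still the lower in the conductor-like model of toluene in 54, the other one in none, and the call is too close in 3; this pair was itself counted.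

In the case of one more pair from this class, the difference in the gas phase serves as the estimate in the conductor-like model of toluene, to within 0.9 kcal/mol eight times out of ten; of the 57 ranked pairs the ranking survives in 54; for a single reaction energy the median shift is 0.5 kcal/mol, above the difference's 0.3 kcal/mol yet under two times that; what is measured is the change of medium, not the error of the continuum model.

The rule, applied to this pair, misses by 0.1 kcal/mol, within the 0.9 kcal/mol allowed; and the methoxy member keeps the lower reaction energy from the gas phase to the conductor-like model of toluene.

How often such an estimate holds was counted on some computed cases of the class; for further cases it may hold less often.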